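In `Clc1cccc(/[CH:3]=[CH:8]/[O:2][CH2:6][CH:1]=[CH2:9])c1` an allyl group and a vinyl group share the ether oxygen O2. On the allyl side, O2 is bonded to the methylene carbon C6, which is joined to C1, and C1 carries a double bond to the terminal methylene C9. On the vinyl side, O2 is bonded to C8, and C8 is doubly bonded to C3, the carbon that bears the meta-chlorophenyl ring. The product `Clc1cccc([C@H:3]([CH2:9][CH:1]=[CH2:6])[CH:8]=[O:2])c1` is an aldehyde in which C3 has become a stereocentre holding the aryl ring, the formyl group and an allyl chain. Reading one structure against the other gives the bond changes. C3-C9 forms and O2-C6 breaks. C8-O2 rises to a double bond, as does C6-C1. C3-C8 drops to a single bond, and so does C1-C9. The six reacting atoms close a ring of six atoms at the transition state, and the path followed here passes through its boat shape.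

From the structures alone, a forecaster expected a single passage through one transition state, with no intermediate on the way. The forecaster reasoned that the boat should cost somewhat more than a chair would, and it reasoned from there to its value for the barrier. On the sequence, the forecaster argued that cleavage of the carbon-oxygen bond would run in front of carbon-carbon bond formation. It thought the aryl group on C3 could support positive or radical character there, which should favour cleavage over formation at the transition state. The forecaster assumed a strongly exothermic change from enol ether to carbonyl, so it expected the transition state to be early.

Two conventions come before the numbers: bond orders are Wiberg bond orders in the IAO basis, and what follows is electronic energy at B3LYP-D3(BJ)/def2-SVP in the gas phase wherever nothing else is named, with each barrier counted from the minimum at the reactant end of the path. The place to look on the way from the reactant end is the top of the profile, where both the breaking and the forming bond can be inspected at once. There, 38% into the stretch of the path in which the bonds change, the electronic energy at B3LYP-D3(BJ)/def2-SVP in the gas phase stands at 29.5 kcal/mol above the minimum at the reactant end of the path; C3-C9 is 2.46 Å long (bond order 0.25), O2-C6 is 2.02 Å long (0.36). The climb to this point comes out as a 29.5 kcal/mol barrier in electronic energy above the minimum at the reactant end of the path at B3LYP-D3(BJ)/def2-SVP in the gas phase. A single-point energy on the same geometries yields a 35.7 kcal/mol barrier in electronic energy above the minimum at the reactant end of the path at ωB97M-V/def2-TZVP//B3LYP-D3(BJ)/def2-SVP in the gas phase. As to the height, the blind forecast of 30.0 kcal/mol for the barrier in electronic energy above the minimum at the reactant end of the path at B3LYP-D3(BJ)/def2-SVP in the gas phase lies 0.5 kcal/mol over the calculated value and counts as a hit.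

Where does this summit stand among the bond changes? The blind forecast that the transition state would be early does not hold: judged by how far the bond changes have come, the transition state is central.

Beyond the summit, the thing to watch is what remains between O2 and C6 while C3 and C9 draw toward bonding distance. On the product side, 76% into the stretch of the path in which the bonds change, the electronic energy at B3LYP-D3(BJ)/def2-SVP in the gas phase stands at 16.5 kcal/mol above the minimum at the reactant end of the path; C3-C9 is 1.97 Å long (bond order 0.71), O2-C6 is 2.41 Å long (0.05).

Do the two bonds change together or one after the other? The calculation locates a midpoint for each: O2-C6 is half changed at 30% of the stretch of the path in which the bonds change, and C3-C9 is half changed at 58% of that stretch. Now the sequence: the blind forecast that O2-C6 would change before C3-C9 along the path holds: along the path O2-C6 changes before C3-C9.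

What is left is the shape of the profile from one end to the other. The forecast that the path would run in one stage holds: the path has a single stage.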